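How high is the barrier of this step, `[O:8]([CH2:7][CH:2]=[CH2:4])[C:5]1[C@@]2(C)[C@H]([C@]([C@H](OC(/C(C)=C/C)=O)/C=C\C3[C@@H]2CC[C@]2([C@@H](OC(=O)CC2=3)c2cocc2)C)([CH:9]=1)C)CC(=O)OC>>C(OC)(=O)C[C@@H]1[C@@]2(C)[C@@H]3C(/C=C\[C@H]([C@@]1([C@@H:9]([CH2:4][CH:2]=[CH2:7])[C:5]2=[O:8])C)OC(=O)/C(=C/C)C)=C1[C@@]([C@H](c2cocc2)OC(C1)=O)(C)CC3`, and what do the two changing bonds look like at the transition state?

To the forecaster the six atoms C9, C5, O8, C7, C2 and C4 should shift as one cyclic arrangement in a single concerted act. The drawing shows the Claisen rearrangement of an allyl enol ether. Let us read the drawing slowly. In the reactant, O8 joins C5 to the allyl chain C7, C2, C4. C5 and C9 share the double bond of a five-membered ring, and C2 and C4 share the double bond at the end of the chain. In the product, C4 is bonded to C9, C7-O8 has broken, and O8 is the ketone oxygen on C5. So C5-C9 falls to a single bond, O8-C5 becomes double, C2-C7 turns into a double bond and C4-C2 drops to a single bond.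

Now to the height of the barrier, as somebody would estimate it from the drawing alone. The forecaster reasoned that the ring should hold the vinyl part rigidly. It judged that only one face of C9 should be open to the allyl chain. It reasoned that the quaternary centres beside C5 and C9 and the side chain with its ester group should add some cost as C4 approaches C9. The forecaster argued that alkyl substitution at C5 should stabilise a polarised transition state. It expected slight help from C9 pyramidalising as the ring loses its double bond, and it expected the new carbonyl group to contribute too. The forecaster concluded that these effects should roughly cancel against the cost at C9.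

The two lengths come next. The forecaster expected bond breaking to be further along than bond making at the transition state. It reasoned that C7-O8 should be clearly stretched there. It expected C4-C9 to remain long, and it thought the hindrance at C9 should push that distance slightly longer.

Now to the calculation. Structures and energies were produced by OrbMol v2, a neural network potential. Counting starts at the minimum on the reactant side, with gas-phase electronic energy. For the step as drawn, the computation finds a barrier that comes to 31.9 kcal/mol; the blind forecast of 29.0 kcal/mol for the barrier ended up 2.9 kcal/mol too low. Next comes a reaction energy that comes to -20.6 kcal/mol between the minima at either end. A single initial conformer underlies the barrier.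

Turn now to the bonds at the saddle point. The Wiberg bond orders come from GFN2-xTB. On the enol ether side the saddle point shows a bond order of 1.44 for C5-C9 in the transition structure and a bond order of 1.40 for O8-C5. On the allyl side it has a bond order of 1.38 for C2-C7 and a bond order of 1.55 for C4-C2.

Take the breaking bond, C7-O8. The reactant has C7-O8 measuring 1.43 Å at the path's reactant end. The saddle point shows a bond order of 0.44 for C7-O8 at the saddle point and C7-O8 at 1.90 Å at the transition state. The guess of 1.98 Å for C7-O8 was 0.08 Å too long.

The forming bond is C4-C9. The product has C4-C9 measuring 1.54 Å at the product end. The saddle point shows a bond order of 0.32 for C4-C9 at the saddle and C4-C9 at 2.26 Å in the transition structure. The guess of 2.32 Å for C4-C9 lay 0.06 Å too long. The potential imitates ωB97M-V/def2-TZVPD. The energy of the saddle point was lowered by three tenths of a kcal/mol, to match DFT on similar steps.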